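Bonds to account for in `COC(=O)[c:5]1oc(=O)[cH:6][cH:9][cH:1]1.CC(=O)[C:3]#[CH:8]>>COC(=O)[C@@:5]12OC(=O)[C@@H:6]([CH:9]=[CH:1]1)[C:3](C(C)=O)=[CH:8]2`: C6-C3 and C5-C8 are the two to make, and as drawn no bond breaks outright.

As drawn, from left to right, this step is a Diels-Alder reaction of a 2-pyrone with an alkyne.

Left-hand molecule, then. It is a six-membered ring of five carbons and one oxygen. The ring oxygen stands between C5 and the ring's carbonyl carbon, and that carbonyl carbon is joined to C6. Going on round from C6 come C9, C1 and C5, back at the ring oxygen. Drawn with alternating bonds, the ring has double bonds at C6-C9 and C1-C5, with a single bond at C9-C1 between them, and this run of four carbons is the diene, with ends C6 and C5. C5 carries a methyl ester group and no hydrogen; C6, C9 and C1 carry one hydrogen each. The partner is a terminal alkyne: C3 carries the acetyl group, C8 carries one hydrogen, and C3-C8 is the triple bond.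

The pairing as drawn joins the acetyl-bearing C3 to C6 and the hydrogen-bearing C8 to the ester-bearing C5. Along the diene, C9-C1 rises to a double bond, while C6-C9 and C1-C5 each drop to a single bond. C3-C8 drops to a double bond.

New in the product is a six-membered carbon ring through C5, C1, C9, C6, C3 and C8. The skeleton is now bridged: C5 and C6 are the bridgeheads, linked by three two-atom bridges, namely the ring oxygen with the carbonyl carbon, C1 with C9, and C8 with C3. C5 now bears the ester group, the ring oxygen, C1 and C8; C6 bears its hydrogen, the carbonyl carbon, C9 and C3.

The geometries come from B3LYP-D3(BJ)/def2-SVP; the barriers, electronic energies in the gas phase, count from the separated molecules. The barrier of this step: 14.4 kcal/mol at B3LYP-D3(BJ)/def2-SVP; 18.3 kcal/mol at ωB97M-V/def2-TZVP; the move, +3.9 kcal/mol. For that change the class's median is +4.7 kcal/mol over 163 steps computed alike; eight of ten lie between +4.0 kcal/mol and +7.1 kcal/mol; this step lies under the lower end of that span. In eight of ten or more of these steps the class's median, added to the barrier at B3LYP-D3(BJ)/def2-SVP, gave the barrier at ωB97M-V/def2-TZVP to within 2.4 kcal/mol: on a next step of the class computed alike allow for that much. For this step the sum is 19.1 kcal/mol and the barrier at ωB97M-V/def2-TZVP 18.3 kcal/mol: 0.8 kcal/mol apart, within the allowance; the allowance is the longer of the span's two sides, so a step beyond the span's nearer end can still lie within the allowance; with nothing added the two barriers lie 3.9 kcal/mol apart; this step is one of the 163 steps counted.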